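I begin with the bonds, labels in hand: `c1(-c2ccc(Cn3c(CC)[c:6]c(cc3=O)OC[CH:9]=[CH2:4])cc2)ccccc1-c1nn[nH]n1>>c1(c(-c2ccc(Cn3c(=O)cc4[c:6]([C@@H:9]([CH2:4])CO4)c3CC)cc2)cccc1)-c1nn[nH]n1`. C9-C6 forms. C4-C9 drops to a single bond. No bond breaks as drawn. As drawn, the step is a closure of a five-membered ring by an aryl radical at an allyl group.

Now the surroundings. The reactant holds a six-membered ring with a nitrogen and a carbonyl group. C6 is a ring atom, drawn as the radical centre, and it carries no hydrogen. One neighbour of C6 bears the ethyl group. The other neighbour bears the oxygen of the allyl group. C9 is the inner carbon of that allyl group, joined to the methylene on the oxygen. C4 is the terminal methylene. In the product, C4 is the radical centre. The ring nitrogen carries a benzyl group with a biphenyl and a tetrazole, and none of those atoms is labelled. I commit to that reading.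

Two questions come next. How close are C9 and C6 at the transition state? What length does C4-C9 have there?

The computation shows C9-C6 of length 2.37 Å at the saddle point and C4-C9 at 1.34 Å in the transition structure. Beside these I set C4-C9 at 1.32 Å in the path's first minimum. The other side gives C9-C6 at 1.52 Å at the end of the path and C4-C9 at 1.48 Å at the product end of the path.

How high is the climb? I fix the terms now: gas-phase electronic energy is meant, counted from the path's first minimum. OrbMol v2 (a neural network potential) produced energies and geometries. The calculation returns a barrier of 1.8 kcal/mol. The path began from one initial conformer.

Where does the step finish? I write down a reaction energy that comes to -37.5 kcal/mol between the path's two minima. The potential stands in for ωB97M-V in def2-TZVPD.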